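How far can a group placed one carbon away from an aldehyde carbon move the barrier when that aldehyde closes a ring with a ketene? Five reactions put this question, and all five use the same ketene, `O=C=CCl`, with a different aldehyde. The methoxycarbonyloxy member runs as `O=[C:2]=[CH:4]Cl.COC(=O)OC[CH:5]=[O:7]>>COC(=O)OC[C@H:5]1[C@H:4](Cl)[C:2](=O)[O:7]1`, and its labels serve for every member. C4, the ketene carbon that bears chlorine, bonds to C5, the aldehyde carbon. C2, the ketene carbon that bears oxygen, bonds to O7, the aldehyde oxygen. C4-C5 and C2-O7 are the two new bonds, C4-C2 drops to a single bond, and C5-O7 drops to a single bond as well. As drawn, each product holds a four-membered ring of three carbons and one oxygen, as in `COC(=O)OC[C@@H]1OC(=O)[C@H]1Cl`, with the chlorine and the varied side chain bonded to neighbouring ring carbons.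

What differs lies outside the reacting atoms. In every aldehyde, C5 is bonded to a methylene carbon, and the varied group is bonded to that methylene carbon, two bonds from C5. The atom joined to the methylene carbon sorts the members into three sets. Oxygen is that atom in the methoxycarbonyloxy member, `COC(=O)OCC=O`. Fluorine is that atom in the fluoro member, `O=CCF`. Carbon is that atom in the other three: the methoxymethyl member, `COCCC=O`, where the attached carbon bears one methoxy group; the tert-butyl member, `CC(C)(C)CC=O`, where it bears three methyl groups; and the dimethoxymethyl member, `COC(CC=O)OC`, where it bears two methoxy groups. Further contrasts can be read from the drawings. The methoxycarbonyloxy group carries a carbonyl of its own, found in no other varied group. The fluoro group is a single atom, and the tert-butyl group consists of carbon and hydrogen alone.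

How high is the climb for each aldehyde, and do the three sets stay apart? The level is ωB97M-V/def2-TZVP//B3LYP-D3(BJ)/def2-SVP in the gas phase and the energies are given in electronic energy, unless something else is named; a barrier is counted from the separated molecules. For the methoxycarbonyloxy and methoxymethyl partners, the barrier in electronic energy above the separated molecules at ωB97M-V/def2-TZVP//B3LYP-D3(BJ)/def2-SVP in the gas phase for the methoxymethyl member, 14.9 kcal/mol, is lower than that for the methoxycarbonyloxy member, 16.7 kcal/mol. Among the members with carbon on the methylene carbon, the barrier in electronic energy above the separated molecules at ωB97M-V/def2-TZVP//B3LYP-D3(BJ)/def2-SVP in the gas phase for the tert-butyl member, 15.7 kcal/mol, and that for the dimethoxymethyl member, 15.9 kcal/mol, are about the same. Across the whole set, the highest barrier in electronic energy above the separated molecules at ωB97M-V/def2-TZVP//B3LYP-D3(BJ)/def2-SVP in the gas phase in the series is 18.4 kcal/mol, for the fluoro member. The five barriers span a range of 3.5 kcal/mol between the lowest and the highest value of the barrier in electronic energy above the separated molecules at ωB97M-V/def2-TZVP//B3LYP-D3(BJ)/def2-SVP in the gas phase in the series. Beside it stands a range of 4.3 kcal/mol between the lowest and the highest value of the barrier in electronic energy above the separated molecules at B3LYP-D3(BJ)/def2-SVP in the gas phase in the series.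

Which other quantity changes from member to member along with these barriers? The energy of the whole step is one candidate. In rising order of the reaction energy in electronic energy between the separate, relaxed molecules of the two sides at ωB97M-V/def2-TZVP//B3LYP-D3(BJ)/def2-SVP in the gas phase: the dimethoxymethyl member, -40.0 kcal/mol, and the methoxymethyl member, -40.0 kcal/mol, and the fluoro member, -39.9 kcal/mol, and the tert-butyl member, -39.3 kcal/mol, and the methoxycarbonyloxy member, -39.2 kcal/mol, about the same.

The next candidates are the two contacts at the saddle point. One distance to read is C4-C5. In rising order of the length of C4-C5 at the transition state: the methoxycarbonyloxy member, 2.26 Å; the methoxymethyl member, 2.38 Å, and the fluoro member, 2.40 Å, and the dimethoxymethyl member, 2.41 Å, about the same; the tert-butyl member, 2.47 Å. The other distance is C2-O7. In rising order of the length of C2-O7 at the transition state: the tert-butyl member, 1.66 Å; the dimethoxymethyl member, 1.70 Å, and the methoxymethyl member, 1.72 Å, and the fluoro member, 1.73 Å, about the same; the methoxycarbonyloxy member, 1.87 Å.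

How far have the two bonds come in bond order? Charges are IAO charges and bond orders are Wiberg bond orders in the IAO basis, at B3LYP-D3(BJ)/def2-SVP. The transition state is early in all five members. With oxygen or fluorine on the methylene carbon, the two forming bonds have made 33% of their change in bond order on average at the transition state of the methoxycarbonyloxy member, and the two forming bonds have made 35% of their change in bond order on average at the transition state of the fluoro member. With carbon there, the two forming bonds have made 37% of their change in bond order on average at the transition state of the methoxymethyl member, and the two forming bonds have made 38% of their change in bond order on average at the transition state of the tert-butyl member. For the member with two methoxy groups, the two forming bonds have made 38% of their change in bond order on average at the transition state of the dimethoxymethyl member.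

How evenly do the two bonds share that change? The two members with oxygen or fluorine on the methylene carbon have a synchronicity of 0.92 at the transition state of the methoxycarbonyloxy member and a synchronicity of 0.78 at the transition state of the fluoro member. The three members with carbon there have a synchronicity of 0.75 at the transition state of the methoxymethyl member, a synchronicity of 0.68 at the transition state of the tert-butyl member and a synchronicity of 0.72 at the transition state of the dimethoxymethyl member.

One atom remains to compare across the sets: the aldehyde oxygen O7, the atom that bonds to the ketene carbon C2. The members with oxygen or fluorine on the methylene carbon carry a charge of -0.40 e on O7 at the transition state of the methoxycarbonyloxy member and a charge of -0.35 e on O7 at the transition state of the fluoro member. The members with carbon there carry a charge of -0.36 e on O7 at the transition state of the methoxymethyl member, a charge of -0.32 e on O7 at the transition state of the tert-butyl member and a charge of -0.33 e on O7 at the transition state of the dimethoxymethyl member.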